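The first reactant, `[CH:4]#[N+:1][NH-:7]`, is a chain of three heavy atoms: the terminal carbon C4 carries one hydrogen, the central nitrogen N1 is drawn with a positive formal charge, and the terminal nitrogen N7 carries one hydrogen and a negative formal charge. The second reactant, `C[C:8]#[C:6]C=O`, is an alkyne whose two triple-bonded carbons bear different groups: a methyl group stands on C8, a formyl group on C6. The product `C[c:8]1[cH:4][n:1][nH:7][c:6]1C=O` is a ring of five atoms as drawn, and it tells how the two partners are joined. C4-C8 forms, which links the carbon end of the chain to the methyl-bearing carbon. N7-C6 forms, which links the nitrogen end to the formyl-bearing carbon. No bond is broken outright. At the saddle point the reacting atoms C4, N1, N7, C6 and C8 form a ring of five atoms.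

The saddle point and the minima on both sides of it were optimised at B3LYP-D3(BJ)/def2-SVP in the gas phase; each of the other levels is a single point on those structures. How high is the barrier at the level of the geometries, and what does each of the other levels give for it? A convention comes before any energy: unless something else is named, an energy here is an electronic energy at B3LYP-D3(BJ)/def2-SVP in the gas phase, and a barrier is counted from the complex of the two partners. For the climb to the saddle point the calculation gives a barrier in electronic energy above the complex of the two partners at B3LYP-D3(BJ)/def2-SVP in the gas phase that comes to 13.2 kcal/mol. Beyond the saddle point lies the product, with a reaction energy of -102.7 kcal/mol in electronic energy between the minima at the two ends of the path at B3LYP-D3(BJ)/def2-SVP in the gas phase.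

The levels are now taken one by one, beginning with a change of basis set alone. This single point yields a barrier in electronic energy above the complex of the two partners at B3LYP-D3(BJ)/6-31G(d)//B3LYP-D3(BJ)/def2-SVP in the gas phase that comes to 11.9 kcal/mol. Against the starting value, in electronic energy in the gas phase, the change from B3LYP-D3(BJ)/def2-SVP to B3LYP-D3(BJ)/6-31G(d)//B3LYP-D3(BJ)/def2-SVP lowers the barrier, counted from the complex of the two partners, by 1.3 kcal/mol. Next the basis set of the geometries is kept and another functional is used, which leads to a barrier in electronic energy above the complex of the two partners at PBE0-D3(BJ)/def2-SVP//B3LYP-D3(BJ)/def2-SVP in the gas phase that comes to 12.1 kcal/mol. Here, in electronic energy in the gas phase, the change from B3LYP-D3(BJ)/def2-SVP to PBE0-D3(BJ)/def2-SVP//B3LYP-D3(BJ)/def2-SVP lowers the barrier, counted from the complex of the two partners, by 1.1 kcal/mol. The end points of the path are then separated by a reaction energy of -114.0 kcal/mol in electronic energy between the minima at the two ends of the path at PBE0-D3(BJ)/def2-SVP//B3LYP-D3(BJ)/def2-SVP in the gas phase. The two remaining levels change functional and basis set at once. One of them returns a barrier in electronic energy above the complex of the two partners at M06-2X/6-311+G(d,p)//B3LYP-D3(BJ)/def2-SVP in the gas phase that comes to 12.8 kcal/mol. For it, in electronic energy in the gas phase, the change from B3LYP-D3(BJ)/def2-SVP to M06-2X/6-311+G(d,p)//B3LYP-D3(BJ)/def2-SVP moves the barrier, counted from the complex of the two partners, by 0.4 kcal/mol, which counts as about the same. The other returns a barrier in electronic energy above the complex of the two partners at ωB97M-V/def2-TZVP//B3LYP-D3(BJ)/def2-SVP in the gas phase that comes to 13.3 kcal/mol. For this level, in electronic energy in the gas phase, the change from B3LYP-D3(BJ)/def2-SVP to ωB97M-V/def2-TZVP//B3LYP-D3(BJ)/def2-SVP moves the barrier, counted from the complex of the two partners, by 0.2 kcal/mol, which counts as about the same.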